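`CC(C)C[C@@H]1NC(=O)[C@H:7](CC(C)C)[N:5]([C:4](=[O:1])/[CH:6]=[CH:2]/c2ccc(C(F)(F)F)cc2)[CH2:3]1`

On both sides of this step we keep the same piperazinone ring, the same two isobutyl groups and the same cinnamoyl-type acyl group on N5. Here is the acylated piperazinone on our board: `CC(C)C[C@@H]1NC(=O)[C@H:7](CC(C)C)[N:5]([C:4](=[O:1])/[CH:6]=[CH:2]/c2ccc(C(F)(F)F)cc2)[CH2:3]1`

What happens here is a turn about the carbon-nitrogen bond of a tertiary amide. We put our finger on C4-N5, which joins the acyl carbonyl to the ring nitrogen, with the methylene C3 on one flank and the branched C7 on the other. The energies and structures stem from OrbMol v2, which is a neural network potential.

The forecaster, holding only the drawing and the motion, traced the barrier to the loss of the nitrogen lone pair's donation into the C4-O1 carbonyl. That loss looked somewhat cheaper than in a simple dialkyl amide, because the vinyl group already fed the carbonyl, the lactam carbonyl on C7 weakened nitrogen as a donor, and crowding around the fully substituted nitrogen penalised the planar form more than the twisted one. In the gas phase, nothing around the molecule favoured the polar planar form, and the estimate took that into account. At the start the bulkier C7 faced the small oxygen and the slim C3 faced the vinyl hydrogen on C6, whereas at the end C7 had to face the vinyl side, though its isobutyl group could sit axial and escape much of the clash. That tilted the balance slightly toward the start, but dipole repulsion between O1 and the lactam carbonyl narrowed the gap, leaving the end a little higher. At the saddle point the forecaster took the lone pair to be out of conjugation and nitrogen to be pyramidal, with C4-N5 stretched almost to a single bond.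

Counting starts at the starting minimum, with gas-phase electronic energy, unless noted. This step has a 9.5 kcal/mol barrier in electronic energy. One initial conformer stands behind the barrier. Beside it we write down a barrier of 9.7 kcal/mol in free energy at 298 K, Grimme's treatment of low modes. The guess of 14.5 kcal/mol for the barrier in electronic energy ended up 5.0 kcal/mol too high. The board also carries 12.1 kcal/mol in electronic energy for the reverse step. The second minimum sits 2.6 kcal/mol below the first in electronic energy. In free energy at 298 K the end lies at -2.2 kcal/mol against the start. For the end minus the start in electronic energy the guess was 0.5 kcal/mol, 3.1 kcal/mol too high. The potential was built to copy ωB97M-V in def2-TZVPD.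

Now we sketch the geometry beside the energies. At the start C7 stands on the side of O1, and at the end C3 does. At the saddle point the dihedral angle O1-C4-N5-C3 comes to 59°; it is about 140° at the start and about -30° at the end. The torsion angle O1-C4-N5-C7 is about 0° at the start, -69° in the transition structure and about -175° at the end. At the saddle point C7 and C3 straddle the carbonyl plane and lean toward O1. C4-N5 is 1.38 Å at the start, 1.45 Å in the transition structure and 1.38 Å at the end. The forecast of 1.45 Å for the axis at the transition state met the computed value. At the start the total of the bond angles around N5 is 348°, at the saddle point about 335°, at the end 354°. C4-C6 turns as well on the way, and the tilt about C4-C6, counted from flat, moves from about 35° through about 0° at the transition state to about 20°. C4-C6 is 1.49 Å at the start, 1.48 Å in the transition structure and 1.49 Å at the end. Only one of the two ways over the top was followed.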